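Which bonds change when the azide group closes onto the ring nitrogen in `c1cc(-c2ccncc2)[n:9][c:3]([N:5]=[N+:6]=[N-:4])c1>>c1cc(-c2ccncc2)[n:9]2[n:4][n:6][n:5][c:3]2c1`, and how high is the barrier of this step?

N9-N4 is the one bond that has to be made, and no bond has to be broken outright. C3-N5, a single bond in the drawn azide, gains double-bond character in the product. N5-N6 and N6-N4 are drawn as double bonds in the azide and stand as ring bonds in the product.

The reactant `[N-:4]=[N+:6]=[N:5][c:3]1cccc(-c2ccncc2)[n:9]1` is built from two pyridine rings joined by one carbon-carbon bond. In the ring that bears the azide, N9 is the ring nitrogen and C3 is a ring carbon bonded directly to it. The azide is a chain of three nitrogens attached to C3 through N5, with N6 in the middle and N4 at the free end. As drawn, N6 bears a formal plus charge and N4 a formal minus charge. The carbon on the other side of N9 carries the second pyridine ring, which is attached through the carbon opposite its own nitrogen. That second ring has no labelled atoms and takes part in none of the bond changes. The three remaining carbons of the azide-bearing ring carry hydrogen.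

The atoms N9, C3, N5, N6 and N4 form an unbroken chain, so joining its two ends closes a ring. Reactant and product contain the same atoms, so the step is a ring closure within one molecule. The product `c1cc(-c2ccncc2)[n:9]2[n:4][n:6][n:5][c:3]2c1` has a five-membered ring of four nitrogens and one carbon, a tetrazole, fused to the pyridine ring. N9 and C3 are shared by the two rings of the product, and the drawn product bears no formal charges. What remains to be answered is the height of the barrier.

Each number in a solvent rests on single points at the gas-phase geometries, in electronic energy at B3LYP-D3(BJ)/def2-SVP, and is set against the gas phase; the barrier is counted from the minimum at the reactant end of the path; up to 0.5 kcal/mol counts as about the same. The calculation gives the ring closure a barrier of 21.1 kcal/mol in the gas phase. In acetonitrile the conductor-like model lowers the barrier by 1.2 kcal/mol and SMD lowers it by 2.0 kcal/mol. In toluene the conductor-like model lowers the barrier by 0.6 kcal/mol and SMD lowers it by 1.2 kcal/mol. Acetonitrile leaves the barrier 0.6 kcal/mol below where toluene leaves it, both in the conductor-like model. Charges are IAO charges. The labelled atoms are the ring nitrogen N9, the ring carbon C3 and the three azide nitrogens N5, N6 and N4, and at them N9-N4 forms and C3-N5 and N6-N4 change in bond order. At the transition state the labelled atoms bear 0.37 e less charge, signs aside, than at the reactant end of the path. Of every 100 steps computed alike whose labelled atoms bear over 0.10 e less charge, signs aside, at the transition state, acetonitrile in the conductor-like model lowers the barrier in 31, leaves it about the same in 36 and raises it in 33: this step is one of the 31 with the lower barrier; in SMD acetonitrile lowers this step's barrier.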